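Start with the groups at the reacting atoms in the reaction as drawn: `C=C[C:8]#[N+:9][O-:2].C[C:3](c1cccs1)=[O:4]>>C=C[C:8]1=[N:9][O:2][C@@:3](C)(c2cccs2)[O:4]1`.

As drawn, from left to right, this step is a 1,3-dipolar cycloaddition of a nitrile oxide to a carbonyl group.

What sits on C8? A vinyl group. And on C3? A methyl group and a thiophene ring, joined through the ring carbon next to sulfur.

The left side holds two molecules. One is the nitrile oxide, where C8 is triple-bonded to N9, N9 carries a formal plus charge and O2, bonded to N9, carries a formal minus charge. The other is a ketone, with C3 double-bonded to O4.

The right side holds one molecule, a dioxazole: you can trace a ring of five atoms through C8, N9, O2, C3 and O4. Which bonds are new there? C8-O4 forms, and O2-C3 forms. Which bonds are gone? You will find no pair of atoms bonded on the left that is unbonded on the right. What you find instead are changed bonds: C8-N9 drops to a double bond, and O4-C3 drops to a single bond. N9 and O2 carry no formal charge on the right. And C3? It is a stereocentre on the right, drawn as one configuration, with both ring oxygens on it.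

Throughout this class two molecules become one; each reaction energy is the difference between the separate, relaxed molecules of the two sides: what the product side has, less what the reactant side has; the geometries, the harmonic frequencies and the energies all come from one level, B3LYP-D3(BJ)/def2-SVP in the gas phase; for the free energies every species is an ideal gas at 1 atm and 298.15 K; the entropy term is minus the temperature times the change of entropy, product side less reactant side, a plus sign for entropy lost. For this step the calculation gives a reaction energy of -27.8 kcal/mol in electronic energy and of -10.9 kcal/mol in free energy: its correction is +16.9 kcal/mol. The entropy term, taken alone, is +14.7 kcal/mol: joining two molecules into one turns translation and rotation into vibration; the remaining +2.2 kcal/mol of the correction comes from zero-point energy and thermal enthalpy. For the 30,148 computed steps of whatever class in which two molecules become one, the largest with 28 non-hydrogen atoms, the corrections have +18.1 kcal/mol as their median, and four in five of them lie from +16.0 kcal/mol to +19.8 kcal/mol; so the rule by the count of molecules reads, for a step of no known class: its electronic reaction energy plus 18.1 kcal/mol, with 2.1 kcal/mol as the margin. That count is mostly of cycloadditions, though, and a whole class of any kind can lie outside its margin, often at about 15 kcal/mol. In this class by itself 75 steps are counted: a median correction of +17.4 kcal/mol, with four in five from +16.2 kcal/mol to +18.4 kcal/mol; the step told here stands inside that range. On a further step of the class the estimate of the reaction energy in free energy is its electronic reaction energy plus 17.4 kcal/mol, with a margin of 1.2 kcal/mol, and at least four in five of the counted corrections lie that near the median; neither margin says how accurate a reaction energy is at this level: each measures the spread of the correction. For this step the estimate by the count of molecules is -9.7 kcal/mol, the computed value -10.9 kcal/mol: 1.2 kcal/mol away, inside the count's margin of 2.1 kcal/mol. The class's rule on this step: -27.8 kcal/mol plus 17.4 kcal/mol gives -10.4 kcal/mol, which lies 0.5 kcal/mol from the computed -10.9 kcal/mol, inside the class's margin of 1.2 kcal/mol; on this step the class's rule is the closer of the two. This step's electronic reaction energy is better taken from ωB97M-V/def2-TZVP, which on the same geometries gives -36.5 kcal/mol.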